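The bonds to be made and broken can be read from the reaction as drawn: `C[CH:5]([C:4](C#N)=[O:3])[NH2:7]>>C[CH:5]1[O:3][C:4]1(C#N)[NH2:7]`. The bonds that change in this step: a carbon-nitrogen bond forms, a carbon-oxygen bond forms, a carbon-nitrogen bond breaks and a carbon-oxygen double bond becomes a single bond; the members of its class, steps that start from one molecule, drawn from two public data sets and recomputed here, share this pattern. For the class it counts which bonds change and which of them share an atom, nothing else in the molecule; no member has more than 9 non-hydrogen atoms.

C4-N7 and C5-O3 are the bonds to be made, and C5-N7 is the bond to be broken. The reactant is an open chain of seven non-hydrogen atoms: a methyl group, C5, C4 and a cyano group stand in a row, with the amino nitrogen N7 and the carbonyl oxygen O3 as branches. C5 carries the methyl group, one hydrogen and N7, and it is joined to the carbonyl carbon C4. C4 carries the cyano group and is double-bonded to O3. Each of the two heteroatoms therefore stands on its own carbon of the pair C4 and C5: N7 on C5, O3 on C4. In the step, N7 is lost from C5 and becomes bonded to C4, while O3 gains C5 as a second partner and C4-O3 drops to a single bond. At the saddle point the reacting atoms form a ring of four atoms. New in the product is a three-membered ring of C4, C5 and O3, in which C4 bears the amino and cyano groups and C5 bears the methyl group and its hydrogen.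

The two barriers are taken from the minimum at the reactant end of the path; one level serves throughout, B3LYP-D3(BJ)/def2-SVP in the gas phase, for geometries and harmonic frequencies too; in this class one molecule passes through the saddle point. To the electronic barrier is added the change in zero-point energy, the energy that a molecule's vibrations keep even at absolute zero. This step's barrier is 69.5 kcal/mol in electronic energy and 66.7 kcal/mol with zero-point energy: a correction of -2.8 kcal/mol. Counted over 104 of the class's steps, the correction has a median of -1.8 kcal/mol; the middle four fifths reach from -3.2 kcal/mol to -0.8 kcal/mol; the step told here lies inside that range. With 1.8 kcal/mol taken off, the electronic barrier met the barrier with zero-point energy within 1.4 kcal/mol in at least four of five counted steps; the same serves for a further step of the class. On this step the rule predicts 67.7 kcal/mol, the calculation finds 66.7 kcal/mol, 1.0 kcal/mol away, inside the margin.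

How often such an estimate holds was counted on some computed cases of the class; for further cases it may hold less often.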